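`CC(=O)c1ccc(/[N:4]=[C:7](\C)[N-:9][N+:3]#[C:5]C)cc1`

Start with who sits where. N4 carries a benzene ring with an acetyl group para to it, and N4 is double-bonded to C7. C7 carries a methyl group and is singly bonded to N9, which has a formal negative charge. N9 is bonded to N3, which has a formal positive charge, and N3 is triple-bonded to C5. C5 carries the second methyl group. So the open chain runs N4, C7, N9, N3, C5, with the aryl-bearing nitrogen at one end and the methyl-bearing carbon at the other.

The reaction as drawn: `CC(=O)c1ccc(/[N:4]=[C:7](\C)[N-:9][N+:3]#[C:5]C)cc1>>CC(=O)c1ccc(-[n:4]2[c:5](C)[n:3][n:9][c:7]2C)cc1`. As drawn, from left to right, this step is a ring closure of an N-imidoyl nitrile imine to a 4H-1,2,4-triazole.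

Now read the two sides against each other. C5-N4 is the new bond, and it closes the chain on itself. The ring in the product is five-membered. Its atoms are N4, C5, N3, N9 and C7. No bond breaks as drawn, and the formal charges of the reactant are gone from the drawing. C7-N4 is drawn double on the left and C5-N3 triple, N9-C7 is drawn single, and on the right all three are ring bonds. The acetyl group and the benzene ring are drawn alike on both sides, and each methyl group stays on its carbon.

Energies next, with the bookkeeping noted once: what follows is electronic energy at B3LYP-D3(BJ)/def2-SVP in the gas phase wherever nothing else is named, with each barrier counted from the minimum at the reactant end of the path. For the bonds, by bond order is meant the Wiberg bond order in the IAO basis. Along the path the bonds change in one stage.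

The two atoms to watch are C5 and N4. At 1% of the stretch of the path in which the bonds change the electronic energy at B3LYP-D3(BJ)/def2-SVP in the gas phase is 5.0 kcal/mol above the minimum at the reactant end of the path, with C5-N4 at 2.60 Å (bond order 0.11).

Where does the transition state lie? The transition state lies at 14% of the stretch of the path in which the bonds change. Judged by how far the bond changes have come, the transition state is early.

How high is the barrier? The calculation finds a 5.4 kcal/mol barrier in electronic energy above the minimum at the reactant end of the path at B3LYP-D3(BJ)/def2-SVP in the gas phase. Beside it stands a 4.3 kcal/mol barrier in electronic energy above the minimum at the reactant end of the path at ωB97M-V/def2-TZVP//B3LYP-D3(BJ)/def2-SVP in the gas phase.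

Look again at C5-N4: at 25% of the stretch of the path in which the bonds change the electronic energy at B3LYP-D3(BJ)/def2-SVP in the gas phase is 4.9 kcal/mol above the minimum at the reactant end of the path, with C5-N4 at 2.34 Å (bond order 0.25).

At 25% of that stretch the path is not yet at its end: the energy there lies 54.2 kcal/mol above the minimum at the product end of the path. The step comes out at a -49.3 kcal/mol reaction energy in electronic energy between the minima at the two ends of the path at B3LYP-D3(BJ)/def2-SVP in the gas phase. On the same geometries the more reliable ωB97M-V/def2-TZVP gives this step a reaction energy of -56.8 kcal/mol.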